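The bonds to be made and broken can be read from the labels of `C/[C:8](=[CH:3]/[C:2](C1OCCO1)=[O:5])[O:6][CH:7]=O>>C[C:8](/[CH:3]=[C:2](/C1OCCO1)[O:5][CH:7]=O)=[O:6]`: O5-C7 has to form and O6-C7 has to break.

The step drawn here, read from left to right, is a 1,5-shift of an acyl group between the two oxygens of an enol ester of a 1,3-dicarbonyl compound.

The reactant `C/[C:8](=[CH:3]/[C:2](=[O:5])C1OCCO1)[O:6][CH:7]=O` has a carbon-carbon double bond, C3-C8, with one oxygen on C8 and a ketone carbonyl on C3. C8 bears a methyl group and O6. O6 carries the formyl group, whose carbon is C7, and C7 bears one hydrogen and a doubly bonded oxygen that stands outside the list of changing bonds. C3 bears one hydrogen and is joined to C2. C2 is doubly bonded to O5 and bears a dioxolane ring, a five-membered ring of three carbons and two oxygens, attached through the carbon that lies between its two oxygens. As drawn, O6 and C2 stand on the same side of C3-C8. The chain O5, C2, C3, C8, O6 links the two oxygens that share the formyl group in this step. No bond within the dioxolane ring and no bond to the methyl group is among the changes.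

In the product `C[C:8](=[O:6])/[CH:3]=[C:2](\[O:5][CH:7]=O)C1OCCO1`, O5-C7 is the new bond, and the formyl group sits on O5. C2-C3 rises to a double bond, and C8-O6 rises to a double bond. O5-C2 drops to a single bond, and C3-C8 drops to a single bond. C8 is now a ketone carbon bearing the methyl group, and C2 bears O5 and the dioxolane ring. As drawn, O5 and C8 stand on the same side of C2-C3.

In this class one molecule passes through the saddle point; level, geometries and harmonic frequencies: B3LYP-D3(BJ)/def2-SVP, gas phase; both barriers count from the reactant at its lowest located minimum. Zero-point energy is what a molecule's vibrations keep at absolute zero; a barrier takes in its change from starting point to saddle point. A correction of -0.4 kcal/mol leads from 11.4 kcal/mol in electronic energy to 11.0 kcal/mol with zero-point energy. Over 213 counted reactions of the class: a median of -0.5 kcal/mol, -0.9 kcal/mol to -0.3 kcal/mol for four in five. A margin of 0.4 kcal/mol around the electronic barrier less 0.5 kcal/mol took in at least four in five of these reactions: keep it for a further reaction. Here: 11.4 kcal/mol less 0.5 kcal/mol leaves 10.9 kcal/mol, against 11.0 kcal/mol computed: 0.1 kcal/mol apart, inside the margin.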